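`CO[C:6]1=[CH:1][C@@H:8](c2ccccc2)[O:2][C:3](=O)[CH2:7]1`

A methoxy group sits on C6 and a phenyl group on C8 of the reactant `CO[C:6]1=[CH:1][C@@H:8](c2ccccc2)[O:2][C:3](=O)[CH2:7]1`, while C3 carries a carbonyl oxygen beside the ring oxygen O2; the reaction as drawn is `CO[C:6]1=[CH:1][C@@H:8](c2ccccc2)[O:2][C:3](=O)[CH2:7]1>>CO[C:6](/[CH:1]=[CH:8]\c1ccccc1)=[CH2:7].O=[C:3]=[O:2]`. As drawn, from left to right, this step is a retro-hetero-Diels-Alder loss of carbon dioxide from a 3,6-dihydro-2-pyranone to a diene. The reactant is a cyclic ester with six ring atoms, one of them oxygen, and one carbon-carbon double bond in the ring. That double bond joins C6 and C1, and with the methoxy group on C6 the unit is an enol ether. C8 is a stereocentre with one hydrogen, and C7 is a methylene carbon. The product side holds two molecules: the open-chain diene `[CH2:7]=[C:6](/[CH:1]=[CH:8]\c1ccccc1)OC` and carbon dioxide `O=[C:3]=[O:2]`. Two ring bonds break, C7-C3 and C8-O2, which opens the ring at two places and separates C3 and O2 from the remaining carbon chain. No bond forms between atoms that are apart in the reactant. The carbon dioxide consists of C3, O2 and the former carbonyl oxygen, and O2-C3 rises to a double bond. In the diene, C7-C6 rises to a double bond, which gives the chain a methylene end at C7; C1-C8 rises to a double bond as well, and C6-C1 drops to a single bond. The C1-C8 double bond is drawn cis, with the phenyl group and C6 on the same side, and C8 is no stereocentre on the product side. Geometries, harmonic frequencies and energies are all computed at B3LYP-D3(BJ)/def2-SVP in the gas phase; for both reaction energies the reactant side's energy is taken off the product side's: a difference between the separate, relaxed molecules of the two sides; the class is one in which one molecule becomes two; each species counts as an ideal gas at 1 atm, 298.15 K. For this step the calculation gives a reaction energy of 3.6 kcal/mol in electronic energy and of -11.2 kcal/mol in free energy: its correction is -14.8 kcal/mol. -12.5 kcal/mol is the entropy term by itself: splitting one molecule into two trades vibration for translation and rotation; zero-point energy and thermal enthalpy make up the other -2.3 kcal/mol of the correction. Whatever the class, over 8,144 computed steps in which one molecule becomes two, the largest with 24 non-hydrogen atoms, the corrections have their median at -15.1 kcal/mol; -17.1 kcal/mol to -13.3 kcal/mol holds four in five; for a step whose class is not counted, that gives: electronic reaction energy less 15.1 kcal/mol, margin 2.0 kcal/mol. The margin is too narrow for some kinds of splitting, though, which take off about 18 kcal/mol. Set apart as this class, 492 counted steps show a median correction of -14.5 kcal/mol, with -15.2 kcal/mol to -13.7 kcal/mol for four in five; the step told here stands inside that range. To estimate the reaction energy in free energy of a further step of this class, take 14.5 kcal/mol off its electronic reaction energy and allow 0.8 kcal/mol, that range's farthest reach from its median; the margins told here describe the correction's spread, not the reaction energy's accuracy. This step by the coarser rule: -11.5 kcal/mol, against -11.2 kcal/mol from the calculation, a gap of 0.3 kcal/mol, inside that rule's margin of 2.0 kcal/mol. By the class's median, 3.6 kcal/mol less 14.5 kcal/mol, the estimate for this step is -10.9 kcal/mol: a gap of 0.3 kcal/mol to the computed -11.2 kcal/mol, inside the class's margin of 0.8 kcal/mol; the two estimates are equally close.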